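How high is the barrier of this step, and what becomes of that number from one level of theory to another?

Start with the bonds that have to be made and broken in `[N-:5]=[N+:2]=[O:3].CC(=O)OC[C:6]1=[CH:1]CCCC1>>CC(=O)OC[C@@:6]12CCCC[C@@H:1]1[N:5]=[N:2][O:3]2`. O3-C6 forms and N5-C1 forms, so the oxygen and the outer nitrogen of the three-atom molecule both end up on the two alkene carbons of the ring. C6-C1 drops to a single bond, and O3-N2 drops to a single bond. C6 carries the side chain with the ester group, and C1 carries a hydrogen. The product holds a new five-membered ring, with C6 and C1 shared with the old six-membered ring.

The step drawn here, read from left to right, is a 1,3-dipolar cycloaddition of nitrous oxide to an alkene.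

At the saddle point the reacting atoms form a ring of five atoms. That saddle point and the minima on both sides were optimised at B3LYP-D3(BJ)/def2-SVP; every other level named below is a single point on those same geometries. Two things stay open. What does each of the other levels do to the barrier found at the geometry's own level? And once those shifts are told, how high does each barrier stand, and what of the reaction energy? Here the level is B3LYP-D3(BJ)/def2-SVP in the gas phase, energies are told in electronic energy and a barrier is measured from the separated molecules, save where something else is named.

Take the shifts first, one functional after another and one basis set after another. Begin with the same basis set and the plain form of the first functional: set against B3LYP-D3(BJ)/def2-SVP, B3LYP/def2-SVP//B3LYP-D3(BJ)/def2-SVP raises the barrier, counted from the separated molecules, by 6.5 kcal/mol; both barriers are in electronic energy in the gas phase. Next comes a second basis set: set against B3LYP-D3(BJ)/def2-SVP, B3LYP-D3(BJ)/def2-TZVP//B3LYP-D3(BJ)/def2-SVP raises the barrier, counted from the separated molecules, by 4.0 kcal/mol; both barriers are in electronic energy in the gas phase. Then a second functional enters, first with one basis set: set against B3LYP-D3(BJ)/def2-SVP, M06-2X/6-31G(d)//B3LYP-D3(BJ)/def2-SVP raises the barrier, counted from the separated molecules, by 3.1 kcal/mol; both barriers are in electronic energy in the gas phase. Its other basis set comes next: set against B3LYP-D3(BJ)/def2-SVP, M06-2X/def2-TZVP//B3LYP-D3(BJ)/def2-SVP raises the barrier, counted from the separated molecules, by 9.1 kcal/mol; both barriers are in electronic energy in the gas phase. A third functional closes the series: set against B3LYP-D3(BJ)/def2-SVP, ωB97M-V/def2-TZVP//B3LYP-D3(BJ)/def2-SVP raises the barrier, counted from the separated molecules, by 5.8 kcal/mol; both barriers are in electronic energy in the gas phase.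

How high, then, does the barrier stand at each of these levels, taken in the same order? With the saddle point and the minima on both sides kept as optimised at B3LYP-D3(BJ)/def2-SVP, the barrier in electronic energy above the separated molecules in the gas phase comes to 23.3 kcal/mol at B3LYP-D3(BJ)/def2-SVP, 29.8 kcal/mol at B3LYP/def2-SVP, 27.3 kcal/mol at B3LYP-D3(BJ)/def2-TZVP, 26.4 kcal/mol at M06-2X/6-31G(d), 32.4 kcal/mol at M06-2X/def2-TZVP and 29.1 kcal/mol at ωB97M-V/def2-TZVP.

And the other side of the step, the product against the reactants? The calculation opens with a -7.7 kcal/mol reaction energy at B3LYP-D3(BJ)/def2-SVP in the gas phase, in electronic energy, between the separate, relaxed molecules of the two sides. Next stands a -1.2 kcal/mol reaction energy at B3LYP/def2-SVP//B3LYP-D3(BJ)/def2-SVP in the gas phase, in electronic energy, between the separate, relaxed molecules of the two sides. After it comes a -2.9 kcal/mol reaction energy at B3LYP-D3(BJ)/def2-TZVP//B3LYP-D3(BJ)/def2-SVP in the gas phase, in electronic energy, between the separate, relaxed molecules of the two sides. The following entries are a -18.0 kcal/mol reaction energy at M06-2X/6-31G(d)//B3LYP-D3(BJ)/def2-SVP in the gas phase, in electronic energy, between the separate, relaxed molecules of the two sides and a -9.7 kcal/mol reaction energy at M06-2X/def2-TZVP//B3LYP-D3(BJ)/def2-SVP in the gas phase, in electronic energy, between the separate, relaxed molecules of the two sides. The series ends with a -12.3 kcal/mol reaction energy at ωB97M-V/def2-TZVP//B3LYP-D3(BJ)/def2-SVP in the gas phase, in electronic energy, between the separate, relaxed molecules of the two sides.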